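`c1cc([C+]([CH:9]=[CH2:2])[CH:1]=[CH2:6])co1>>c1cc(C2=[CH:1][CH2:6][CH2:2][CH+:9]2)co1`

`CC(=O)O[C+]([CH:9]=[CH2:2])[CH:1]=[CH2:6]>>CC(=O)OC1=[CH:1][CH2:6][CH2:2][CH+:9]1`

As drawn, from left to right, either reaction is a 4 pi electrocyclic ring closure of a pentadienyl cation.

Both reactions share one reacting frame. A central carbon, unlabelled in the drawings, bears the formal positive charge and carries two vinyl arms: one arm is C1 and C6, the other is C9 and C2, with C6 and C2 as the methylene ends. These two ends join, and C2-C6 forms as a new carbon-carbon single bond. No bond breaks. C1-C6 drops to a single bond, and C2-C9 drops to a single bond. In the products the bond from the central carbon to C1 is drawn double, the bond from the central carbon to C9 is drawn single, and the formal positive charge stands on C9. Each product contains a five-membered ring of carbon atoms. The one changed group is the substituent on the central carbon. In the 3-furyl member it is a furan ring, bound through a ring carbon; in the acetoxy member it is an acetoxy group, bound through its singly bonded oxygen atom. The central carbon neither gains nor loses a bond partner, and C1 and C9 stand between it and C2 and C6. Each group remains on that carbon in the product, as a substituent of the new ring.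

At 1.0 kcal/mol or less a gap counts as too close to call; all barriers here are electronic energies from one level, B3LYP-D3(BJ)/def2-SVP; the two barriers have one kind of zero: the reactant at its lowest located minimum; no structure is optimised anew in the solvent model: the geometries are the gas-phase ones. The 3-furyl member comes to a barrier of 16.1 kcal/mol in the gas phase, the acetoxy member to one of 14.0 kcal/mol; between the two lies a gap of 2.1 kcal/mol, the acetoxy member being the lower. For the 3-furyl member the barrier in a conductor-like polarizable continuum model of toluene is 14.2 kcal/mol, for the acetoxy member it is 12.6 kcal/mol; the acetoxy member's is the lower by 1.6 kcal/mol. Between the gas phase and the conductor-like model of toluene the two barriers move by -1.9 kcal/mol (the 3-furyl member) and -1.4 kcal/mol (the acetoxy member); the gap between the two, counted as the acetoxy member's barrier less the 3-furyl member's, changes from -2.1 kcal/mol to -1.6 kcal/mol, by 0.5 kcal/mol. For the 44 pairs counted in this class, which 31 reactions make up, 1.4 kcal/mol is the median size of a barrier's move and 0.7 kcal/mol that of a gap's; eight of ten gaps move by 1.1 kcal/mol or less; the order that is called in the gas phase, in 39 pairs, stands in the conductor-like model of toluene in 37, is turned round in none and is too close to call in 2; this pair is among those counted. Should a further pair of this class come up, carry the gap over from the gas phase to the conductor-like model of toluene unchanged and allow 1.1 kcal/mol, which covers eight cases of ten; a single barrier is another matter: its median move, 1.4 kcal/mol, is at least twice the gap's, 0.7 kcal/mol; these numbers are on the change of medium alone, not on how true the continuum model is. The gap of this pair moves by 0.5 kcal/mol, which lies within the 1.1 kcal/mol of eight in ten; the pair's order holds: the acetoxy member has the lower barrier in the gas phase and in the conductor-like model of toluene.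

How often such an estimate holds was counted on some computed cases of the class; for further cases it may hold less often.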